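Take a look at what sits on the reacting atoms in `[CH2:5]=[CH:7][O-:1].CC/[CH:3]=[CH:4]/[CH:10]=[O:9]>>CC[C@@H:3]([CH2:5][CH:7]=[O:1])/[CH:4]=[CH:10]\[O-:9]`. C5 is a bare methylene end, double-bonded to C7, and C7 carries the charged oxygen O1. On the other partner, C3 bears an ethyl group and is double-bonded to C4. C4 is joined to C10, the aldehyde carbon, which is double-bonded to O9.

What has to change as drawn? You can read it off: C5-C3 forms. C3-C4 drops to a single bond and C4-C10 rises to a double bond. C10-O9 drops to a single bond, and the product carries its charge on O9. On the other side, C7-O1 rises to a double bond and C5-C7 drops to a single bond.

The step drawn here, read from left to right, is a Michael addition of an enolate or phenolate through carbon.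

How high should the barrier be from the structures alone? The forecaster reasoned that an unsubstituted C5 would approach freely. It thought the charge on O1 would push electron density through C7 into the forming bond. It expected the ethyl group on C3 to slow the attack a little, while the aldehyde group should still polarise C3 strongly. It reasoned that the polar continuum would stabilise the charge on both sides.

And the overall balance? The forecaster reasoned that trading a pi bond for a new carbon-carbon single bond would pay strongly. It assumed that moving the charge between two enolate oxygens of the same type would cost little. It expected the lost conjugation of the unsaturated aldehyde to count against that, but the step should still run downhill.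

Now to the calculation. For everything that comes next, barriers are counted from the separated molecules; unless something else is named they are given in electronic energy, in a conductor-like polarizable continuum model of dimethyl sulfoxide, at ωB97M-V/def2-TZVP//B3LYP-D3(BJ)/ma-def2-SVP (with p functions on hydrogen); the geometries were optimised in that medium too. The saddle point stands at a 7.8 kcal/mol barrier in electronic energy above the separated molecules at ωB97M-V/def2-TZVP//B3LYP-D3(BJ)/ma-def2-SVP (with p functions on hydrogen) in a conductor-like polarizable continuum model of dimethyl sulfoxide. The blind forecast of 9.0 kcal/mol for the barrier in electronic energy above the separated molecules at ωB97M-V/def2-TZVP//B3LYP-D3(BJ)/ma-def2-SVP (with p functions on hydrogen) in a conductor-like polarizable continuum model of dimethyl sulfoxide came out 1.2 kcal/mol too high, which counts as a hit.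

Is that number the barrier, then? It is one kind of it, and you can walk from there through the others. Bring in the zero-point energy and you have a 9.1 kcal/mol barrier in electronic energy with zero-point energy above the separated molecules at ωB97M-V/def2-TZVP//B3LYP-D3(BJ)/ma-def2-SVP (with p functions on hydrogen) in a conductor-like polarizable continuum model of dimethyl sulfoxide. Enthalpy gives an 8.8 kcal/mol barrier in enthalpy above the separated molecules at ωB97M-V/def2-TZVP//B3LYP-D3(BJ)/ma-def2-SVP (with p functions on hydrogen) in a conductor-like polarizable continuum model of dimethyl sulfoxide. The step to free energy brings a 20.0 kcal/mol barrier in free energy (harmonic, 1 atm) above the separated molecules at ωB97M-V/def2-TZVP//B3LYP-D3(BJ)/ma-def2-SVP (with p functions on hydrogen) in a conductor-like polarizable continuum model of dimethyl sulfoxide. Treat the low modes in the other way and you read a 20.9 kcal/mol barrier in free energy (low modes after Grimme, 1 atm) above the separated molecules at ωB97M-V/def2-TZVP//B3LYP-D3(BJ)/ma-def2-SVP (with p functions on hydrogen) in a conductor-like polarizable continuum model of dimethyl sulfoxide.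

What is a standard state? It is the concentration, or the pressure, at which every species is taken to stand when a free energy for dissolved molecules is quoted. Moved to the other standard state, the harmonic figure becomes an 18.2 kcal/mol barrier in free energy (harmonic, 1 M) above the separated molecules at ωB97M-V/def2-TZVP//B3LYP-D3(BJ)/ma-def2-SVP (with p functions on hydrogen) in a conductor-like polarizable continuum model of dimethyl sulfoxide. The low-mode treatment at that same standard state gives a 19.0 kcal/mol barrier in free energy (low modes after Grimme, 1 M) above the separated molecules at ωB97M-V/def2-TZVP//B3LYP-D3(BJ)/ma-def2-SVP (with p functions on hydrogen) in a conductor-like polarizable continuum model of dimethyl sulfoxide.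

What happens if you keep the structures and change only the method? Keeping the structures of the saddle point and of the minima on both sides as B3LYP-D3(BJ)/ma-def2-SVP (with p functions on hydrogen) gave them, the barrier in electronic energy above the separated molecules in a conductor-like polarizable continuum model of dimethyl sulfoxide is 3.7 kcal/mol at B3LYP-D3(BJ)/ma-def2-SVP (with p functions on hydrogen), 3.8 kcal/mol at B3LYP-D3(BJ)/def2-TZVP, 7.1 kcal/mol at M06-2X/def2-TZVP, 7.8 kcal/mol at ωB97X-D/def2-TZVP and 7.8 kcal/mol at ωB97M-V/def2-TZVP.

Where does the step lead? The calculation arrives at a reaction energy in electronic energy between the separate, relaxed molecules of the two sides at ωB97M-V/def2-TZVP//B3LYP-D3(BJ)/ma-def2-SVP (with p functions on hydrogen) in a conductor-like polarizable continuum model of dimethyl sulfoxide that comes to -17.8 kcal/mol. The blind forecast of -13.0 kcal/mol for the reaction energy in electronic energy between the separate, relaxed molecules of the two sides at ωB97M-V/def2-TZVP//B3LYP-D3(BJ)/ma-def2-SVP (with p functions on hydrogen) in a conductor-like polarizable continuum model of dimethyl sulfoxide came out 4.8 kcal/mol too high. The path ends with a reaction energy in electronic energy between the minima at the two ends of the path at ωB97M-V/def2-TZVP//B3LYP-D3(BJ)/ma-def2-SVP (with p functions on hydrogen) in a conductor-like polarizable continuum model of dimethyl sulfoxide that comes to -18.0 kcal/mol. The same path also carries a reaction energy in electronic energy between the minima at the two ends of the path at B3LYP-D3(BJ)/ma-def2-SVP (with p functions on hydrogen) in a conductor-like polarizable continuum model of dimethyl sulfoxide that comes to -16.0 kcal/mol.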